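Let me start with what is drawn. The azide `CC[N:7]=[N+:3]=[N-:1]` carries an ethyl group on N7, and N1 at the other end of the chain bears no group at all. N3 sits in the middle, joined to both. The partner is `C/[CH:2]=[CH:4]/OC(F)(F)F`. I see a methyl group on C2 and a trifluoromethoxy group on C4, and C2 and C4 are joined by the double bond. So each alkene carbon has one group, and the two groups differ.

Either end of the azide can meet either end of the alkene. That gives me a fork. One way runs like this: `CC[N:7]=[N+:3]=[N-:1].C/[CH:2]=[CH:4]/OC(F)(F)F>>CC[N:7]1[N:3]=[N:1][C@H:4](OC(F)(F)F)[C@H:2]1C`. Here N7-C2 forms and N1-C4 forms. The carbon with the trifluoromethoxy group goes to the terminal nitrogen, and I call this the trifluoromethoxy-bearing carbon at terminal nitrogen path. The other way runs like this: `CC[N:7]=[N+:3]=[N-:1].C/[CH:2]=[CH:4]/OC(F)(F)F>>CC[N:7]1[N:3]=[N:1][C@H:2](C)[C@H:4]1OC(F)(F)F`. Here N7-C4 forms and N1-C2 forms. That is the trifluoromethoxy-bearing carbon at substituted nitrogen path. Two bonds form on each path. C2-C4 drops to a single bond on both, and N7-N3 drops to a single bond as well. Both products hold a ring of five atoms: N7, N3, N1, C2 and C4.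

Before I touch a number, I ask what the structures alone would lead one to expect. The forecaster reasoned that the oxygen on C4 would donate into the double bond. It reasoned that nucleophilic character would gather on C2, and that C4 would carry the developing positive character. The forecaster thought that N1 would be the electrophilic end of the azide. Then C2 should pair with N1 and C4 with N7. That pairing would put the trifluoromethoxy-bearing carbon at the substituted nitrogen. The reverse pairing would fight the polarization of the alkene, and it would set the methyl-bearing carbon on the less electrophilic N7. The forecaster thought that the trifluoromethyl group would drain some of the donation away, and that this would temper the preference. The forecaster expected that the trifluoromethoxy-bearing carbon at substituted nitrogen path would have the lower barrier. It guessed the width of the gap between the two barriers as well.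

Here the level is ωB97M-V/def2-TZVP//B3LYP-D3(BJ)/def2-SVP in the gas phase, energies are told in electronic energy and a barrier is measured from the separated molecules, save where something else is named. The blind forecast that the trifluoromethoxy-bearing carbon at substituted nitrogen path would have the lower barrier holds: the barrier in electronic energy above the separated molecules at ωB97M-V/def2-TZVP//B3LYP-D3(BJ)/def2-SVP in the gas phase on the trifluoromethoxy-bearing carbon at substituted nitrogen path, 21.8 kcal/mol, is lower than that on the trifluoromethoxy-bearing carbon at terminal nitrogen path, 23.2 kcal/mol. On the size of the margin, the blind forecast of 2.5 kcal/mol for the gap by which the trifluoromethoxy-bearing carbon at substituted nitrogen path would lie below the other, both barriers taken in electronic energy above the separated molecules at ωB97M-V/def2-TZVP//B3LYP-D3(BJ)/def2-SVP in the gas phase, came out 1.1 kcal/mol too large, which counts as a hit.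

Now I commit to the comparison. The trifluoromethoxy-bearing carbon at substituted nitrogen path is favoured over the trifluoromethoxy-bearing carbon at terminal nitrogen path, of the paths computed. Put as one figure, the barrier in electronic energy above the separated molecules at ωB97M-V/def2-TZVP//B3LYP-D3(BJ)/def2-SVP in the gas phase of the trifluoromethoxy-bearing carbon at substituted nitrogen path lies 1.4 kcal/mol below that of the trifluoromethoxy-bearing carbon at terminal nitrogen path.

Next I go to the transition states. Charges are IAO charges and bond orders are Wiberg bond orders in the IAO basis, at B3LYP-D3(BJ)/def2-SVP. The transition state is early in both paths. I take the two new bonds on one path at a time. At the transition state of the trifluoromethoxy-bearing carbon at terminal nitrogen path, N1-C4 and N7-C2 are about equally far along. Now the balance between the new bonds across the pair. The synchronicity at the transition state of the trifluoromethoxy-bearing carbon at substituted nitrogen path, 0.90, is smaller than that at the transition state of the trifluoromethoxy-bearing carbon at terminal nitrogen path, 0.99.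

What else sets the two saddle points apart? I check the shared features and move on. The two paths are about the same in the mean share of their change in bond order that the two forming bonds have made, the charge on N7 and the charge on N1, all at the transition state. The alkene carbons still need a look. One saddle point shows C2 with a charge of -0.12 e at the transition state of the trifluoromethoxy-bearing carbon at terminal nitrogen path beside C4 with a charge of 0.02 e. The other shows C2 with a charge of -0.17 e at the transition state of the trifluoromethoxy-bearing carbon at substituted nitrogen path beside C4 with a charge of 0.07 e.

Now the products. Each ring is a different molecule: `CCN1N=N[C@H](OC(F)(F)F)[C@H]1C` on one side and `CCN1N=N[C@H](C)[C@H]1OC(F)(F)F` on the other. Comparing the two sides of each path, the reaction energy in electronic energy between the separate, relaxed molecules of the two sides at ωB97M-V/def2-TZVP//B3LYP-D3(BJ)/def2-SVP in the gas phase on the trifluoromethoxy-bearing carbon at terminal nitrogen path, -32.3 kcal/mol, is higher than that on the trifluoromethoxy-bearing carbon at substituted nitrogen path, -36.9 kcal/mol.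

One last comparison remains. The barrier in electronic energy above the separated molecules at B3LYP-D3(BJ)/def2-SVP in the gas phase on the trifluoromethoxy-bearing carbon at substituted nitrogen path, 14.8 kcal/mol, is lower than that on the trifluoromethoxy-bearing carbon at terminal nitrogen path, 15.9 kcal/mol.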